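`CC(C)(C)[C:2]([CH:9]=[CH2:7])=[CH2:3].N#C[C:6]#[C:4]C#N>>CC(C)(C)[C:2]1=[CH:9][CH2:7][C:6](C#N)=[C:4](C#N)[CH2:3]1`

`C[C:2]([CH:9]=[CH2:7])=[CH2:3].N#C[C:6]#[C:4]C#N>>C[C:2]1=[CH:9][CH2:7][C:6](C#N)=[C:4](C#N)[CH2:3]1`

Read from left to right, both reactions drawn here are of one class: each is a Diels-Alder reaction with an alkyne as the dienophile.

One change separates the two structures: the group on C2, tert-butyl in the tert-butyl member and methyl in the methyl member. The rest of the drawing is shared. Each reaction starts from a diene whose chain runs C3, C2, C9, C7, with double bonds at C2-C3 and C7-C9 and with C3 and C7 as its methylene ends. The partner is the same alkyne in both: C6 and C4 joined by a triple bond, each carrying one cyano group. Two bonds form, C7-C6 and C3-C4. No bond breaks outright in the drawing. C2-C3 drops to a single bond, C7-C9 drops to a single bond, C9-C2 rises to a double bond, and C6-C4 goes from triple to double. The changed group sits on C2, an inner carbon of the diene: C2 takes no new bond, and it stands directly next to C3, which does. Each product is a six-membered carbon ring of C2, C9, C7, C6, C4 and C3, with ring double bonds at C9-C2 and C6-C4, methylene carbons at C3 and C7, cyano groups on C6 and C4, and the tert-butyl or methyl group on C2.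

The two barriers have one kind of zero: the separated molecules; which barrier is the lower is said only for gaps over 1.0 kcal/mol; one set of geometries, from the gas phase, serves both media; the barriers are told in electronic energy, all of them at B3LYP-D3(BJ)/def2-SVP.

In the gas phase the calculation gives 6.3 kcal/mol for the tert-butyl member and 10.8 kcal/mol for the methyl member; the tert-butyl member's is the lower by 4.5 kcal/mol.

In a conductor-like polarizable continuum model of toluene one finds a barrier of 4.8 kcal/mol for the tert-butyl member and of 9.3 kcal/mol for the methyl member: the two lie 4.5 kcal/mol apart, and the tert-butyl member has the lower barrier.

The barriers move by -1.5 kcal/mol for the tert-butyl member and by -1.5 kcal/mol for the methyl member between the gas phase and the conductor-like model of toluene: taken as the methyl member's barrier less the tert-butyl member's, the gap is +4.5 kcal/mol before the change and after, no move to the tenth.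

For the 66 pairs counted in this class, which 88 reactions make up, a single barrier moves by a median of 0.6 kcal/mol, the gap of a pair by a median of 0.2 kcal/mol, signs left aside; eight of ten gaps keep within 0.4 kcal/mol; 43 of the pairs have a gap that is called in the gas phase: in the conductor-like model of toluene the order is kept in 42 of these, turned round in none and too close to call in 1; this pair is among those counted.

Turning to a further pair of the class, the gap in the gas phase stands for the gap in the conductor-like model of toluene, give or take 0.4 kcal/mol in eight cases of ten; a single barrier is another matter: its median move, 0.6 kcal/mol, is at least twice the gap's, 0.2 kcal/mol; how true the continuum model is lies outside these numbers.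

Worked on this pair: a move of 0.0 kcal/mol, within the 0.4 kcal/mol that eight of ten keep; the tert-butyl member has the lower barrier in the gas phase and in the conductor-like model of toluene alike: the order holds.

How often such an estimate holds was counted on some computed cases of the class; for further cases it may hold less often.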